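How high is the barrier of the step `Cl[C:2]#[N+:7][N-:1]c1ccccc1.C[C:3]#[C:4]c1ccco1>>C[c:3]1[n:1](-c2ccccc2)[n:7][c:2](Cl)[c:4]1-c1ccco1`, and from where and at which level is it counted?

In the nitrile imine `Cl[C:2]#[N+:7][N-:1]c1ccccc1`, C2 carries the chlorine and N1 carries the phenyl group, with N7 between them. In the alkyne `C[C:3]#[C:4]c1ccco1`, C3 carries the methyl group and C4 carries the furyl ring. Two bonds form, C2-C4 and N1-C3, and they close a ring of five atoms. The step drawn here, read from left to right, is a 1,3-dipolar cycloaddition of a nitrile imine to an alkyne.

The forecaster thought nitrile imines reactive and alkynes decent partners. The forecaster reasoned that the groups on C3 and C4 would have to bend back at the transition state, and it argued that chlorine on C2 and phenyl on N1 would make the dipole less eager to react. The furyl group on C4 should polarize the triple bond, and the forecaster reasoned that the drawn orientation would be the easier of the two. The forecaster concluded that these effects would partly offset one another. The forecaster reasoned that a high-energy dipole and an alkyne would collapse into an aromatic ring, and it expected a strongly downhill step.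

The answer needs a convention: the level is ωB97M-V/def2-TZVP//B3LYP-D3(BJ)/def2-SVP in the gas phase and the energies are given in electronic energy, unless something else is named; a barrier is counted from the separated molecules. The calculation gives a barrier in electronic energy above the separated molecules at ωB97M-V/def2-TZVP//B3LYP-D3(BJ)/def2-SVP in the gas phase that comes to 5.8 kcal/mol. On the height of the climb, the blind forecast of 11.0 kcal/mol for the barrier in electronic energy above the separated molecules at ωB97M-V/def2-TZVP//B3LYP-D3(BJ)/def2-SVP in the gas phase came out 5.2 kcal/mol too high.

The separated molecules are one zero, and the complex of the two partners is another. The same saddle point has a barrier in electronic energy above the complex of the two partners at ωB97M-V/def2-TZVP//B3LYP-D3(BJ)/def2-SVP in the gas phase that comes to 12.0 kcal/mol. Counted from the complex of the two partners the barrier in electronic energy at B3LYP-D3(BJ)/def2-SVP in the gas phase is 8.8 kcal/mol higher than counted from the separated molecules. The depth of the complex is no sharp number here: in a double-zeta basis close partners borrow each other's basis functions, and that lowers both the complex and the transition state by a few kcal/mol against the separated molecules.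

The geometries can also be scored with other functionals and basis sets. On the geometries optimised at B3LYP-D3(BJ)/def2-SVP, the saddle point's and those of the minima on both sides, the barrier in electronic energy above the separated molecules in the gas phase comes to 2.1 kcal/mol at B3LYP-D3(BJ)/def2-SVP, 9.8 kcal/mol at B3LYP/6-31G(d), 4.9 kcal/mol at M06-2X/6-311+G(d,p), 8.2 kcal/mol at ωB97X-D/def2-TZVP and 5.8 kcal/mol at ωB97M-V/def2-TZVP. The shifts come one by one. First, set against B3LYP-D3(BJ)/def2-SVP, B3LYP/6-31G(d)//B3LYP-D3(BJ)/def2-SVP raises the barrier, counted from the separated molecules, by 7.7 kcal/mol, both in electronic energy in the gas phase. Next, set against B3LYP-D3(BJ)/def2-SVP, ωB97X-D/def2-TZVP//B3LYP-D3(BJ)/def2-SVP raises the barrier, counted from the separated molecules, by 6.1 kcal/mol, both in electronic energy in the gas phase. Finally, set against B3LYP-D3(BJ)/def2-SVP, M06-2X/6-311+G(d,p)//B3LYP-D3(BJ)/def2-SVP raises the barrier, counted from the separated molecules, by 2.8 kcal/mol, both in electronic energy in the gas phase.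

The last question is where the step leads. The step has a reaction energy in electronic energy between the minima at the two ends of the path at ωB97M-V/def2-TZVP//B3LYP-D3(BJ)/def2-SVP in the gas phase that comes to -108.4 kcal/mol. The same minima show a reaction energy in electronic energy between the minima at the two ends of the path at B3LYP-D3(BJ)/def2-SVP in the gas phase that comes to -100.6 kcal/mol. The two sides show a reaction energy in electronic energy between the separate, relaxed molecules of the two sides at ωB97M-V/def2-TZVP//B3LYP-D3(BJ)/def2-SVP in the gas phase that comes to -115.7 kcal/mol. For the energy of the whole step, the blind forecast of -68.0 kcal/mol for the reaction energy in electronic energy between the separate, relaxed molecules of the two sides at ωB97M-V/def2-TZVP//B3LYP-D3(BJ)/def2-SVP in the gas phase came out 47.7 kcal/mol too high.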